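`CC(C)/[CH:3]=[S+:8]/[O-:7].C1CC([CH:2]=[CH2:6])C1>>CC(C)[C@H:3]1[S:8][O:7][CH2:6][C@@H:2]1C1CCC1`

`CC(C)/[CH:3]=[S+:8]/[O-:7].Fc1cccc([CH:2]=[CH2:6])c1>>CC(C)[C@@H:3]1[S:8][O:7][CH2:6][C@H:2]1c1cccc(F)c1`

Read from left to right, both reactions drawn here are of one class: each is a 1,3-dipolar cycloaddition of a sulfine (a thiocarbonyl oxide) to an alkene.

The single change between the two structures lies on C2 of the alkene: the cyclobutyl member carries a saturated four-membered carbon ring there, and the 3-fluorophenyl member carries a benzene ring with fluorine at its meta position. The sulfine is the same molecule in each case, with an isopropyl group and a hydrogen on C3, a C3-S8 double bond, and S8 drawn with a formal positive charge beside O7 with a formal negative one. Each alkene has a C2-C6 double bond. Its other end, C6, is an unsubstituted methylene, while C2 holds one hydrogen and the varied group. In both members two bonds form, C3-C2 and O7-C6: the sulfine carbon joins the substituted alkene carbon, and the sulfine oxygen joins the methylene end. C3-S8 drops to a single bond, and C2-C6 drops to a single bond. The varied group stands directly on C2, an atom at which a new bond forms; in the 3-fluorophenyl member the fluorine stands on that group's ring, away from the reacting atoms. Each product is a neutral, saturated ring of five atoms in the order C3, S8, O7, C6, C2, with the isopropyl group on C3 and the varied group on the neighbouring C2.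

The zero of both barriers is the separated molecules; the kind of energy and the medium stay the same throughout: electronic energy, in the gas phase; two barriers that lie 1.0 kcal/mol or less apart count as too close to call; each structure is the one optimised at B3LYP-D3(BJ)/def2-SVP, whatever the level of its energy. Each member's transition state is the exo one; the endo paths are not compared here.

At B3LYP-D3(BJ)/def2-SVP, the cyclobutyl member has a barrier of 11.1 kcal/mol and the 3-fluorophenyl member one of 7.4 kcal/mol, a gap of 3.7 kcal/mol with the 3-fluorophenyl member as the lower.

The barriers at B3LYP-D3(BJ)/def2-TZVP are 19.8 kcal/mol for the cyclobutyl member and 16.4 kcal/mol for the 3-fluorophenyl member; the 3-fluorophenyl member's is the lower by 3.4 kcal/mol.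

Going from B3LYP-D3(BJ)/def2-SVP to B3LYP-D3(BJ)/def2-TZVP, the barrier of the cyclobutyl member moves by +8.7 kcal/mol, that of the 3-fluorophenyl member by +9.0 kcal/mol: the gap (the 3-fluorophenyl member's barrier less the cyclobutyl member's) goes from -3.7 kcal/mol to -3.4 kcal/mol and so moves by 0.3 kcal/mol.

Taking the counted pairs of the class together, 436 pairs of 356 reactions, the sizes of the moves have these medians: 9.1 kcal/mol for a barrier, 0.9 kcal/mol for a gap; for eight of ten gaps the move is 1.5 kcal/mol or less; of the 297 pairs whose gap is called at B3LYP-D3(BJ)/def2-SVP, the order is kept at B3LYP-D3(BJ)/def2-TZVP by 243, turned round by none and too close to call for 54; the count holds this pair too.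

Should a further pair of this class come up, the estimate of the gap at B3LYP-D3(BJ)/def2-TZVP is the gap at B3LYP-D3(BJ)/def2-SVP, to within 1.5 kcal/mol in eight cases of ten; against a gap's 0.9 kcal/mol, a barrier's own median move is 9.1 kcal/mol: twice as much or more; what is counted is how the change of level carries through a pair, not the error of either level.

For this pair the gap's move is 0.3 kcal/mol: within the 1.5 kcal/mol of eight in ten; and the order stands: the lower barrier is the 3-fluorophenyl member's at B3LYP-D3(BJ)/def2-SVP and at B3LYP-D3(BJ)/def2-TZVP.

How often such an estimate holds was counted on some computed cases of the class; for further cases it may hold less often.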